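In `CO[C:7]1=[C:1](OC)[C@@H:3](F)[C:4]1=O>>CO[C:7](/[C:1](OC)=[CH:3]/F)=[C:4]=O`, C4-C3 breaks and the ring opens. C1-C3 rises to a double bond. C7-C1 drops to a single bond. C4-C7 rises to a double bond. The drawn reactant holds a four-membered ring and the drawn product holds none. A methoxy group stays on each of C1 and C7, the fluorine and the hydrogen stay on C3, and the oxygen stays on C4.

The step drawn here, read from left to right, is an electrocyclic ring opening of a cyclobutenone to a vinylketene.

How high is the climb to the saddle point? Which figure should a chemist quote, when one saddle point can be given in several kinds of energy, and how far apart do those figures lie?

Here the level is ωB97M-V/def2-TZVP//B3LYP-D3(BJ)/def2-SVP in the gas phase and the energies are given in electronic energy, unless something else is named; a barrier is counted from the minimum at the reactant end of the path. The bare figure for the opening is a barrier in electronic energy above the minimum at the reactant end of the path at ωB97M-V/def2-TZVP//B3LYP-D3(BJ)/def2-SVP in the gas phase that comes to 31.8 kcal/mol.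

Does that figure move once the molecule has its vibrations? With zero-point energy in, the step shows a barrier in electronic energy with zero-point energy above the minimum at the reactant end of the path at ωB97M-V/def2-TZVP//B3LYP-D3(BJ)/def2-SVP in the gas phase that comes to 30.3 kcal/mol. For the level that made the geometries, going from electronic energy to electronic energy with zero-point energy at B3LYP-D3(BJ)/def2-SVP in the gas phase lowers the barrier, counted from the minimum at the reactant end of the path, by 1.5 kcal/mol.

The enthalpy of activation is the difference in heat content between the saddle point and the reactant minimum at constant pressure, with the zero-point and thermal energies counted in. The step has a barrier in enthalpy above the minimum at the reactant end of the path at ωB97M-V/def2-TZVP//B3LYP-D3(BJ)/def2-SVP in the gas phase that comes to 30.1 kcal/mol. Beside that, going from electronic energy to enthalpy at B3LYP-D3(BJ)/def2-SVP in the gas phase lowers the barrier, counted from the minimum at the reactant end of the path, by 1.6 kcal/mol.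

Free energy is the kind I reach for when I plan a reaction. With the harmonic treatment, the step has a barrier in free energy (harmonic, 1 atm) above the minimum at the reactant end of the path at ωB97M-V/def2-TZVP//B3LYP-D3(BJ)/def2-SVP in the gas phase that comes to 31.1 kcal/mol. Alongside it, going from electronic energy to free energy (harmonic, 1 atm) at B3LYP-D3(BJ)/def2-SVP in the gas phase moves the barrier, counted from the minimum at the reactant end of the path, by 0.7 kcal/mol, which counts as about the same.

How much hangs on the treatment of the low modes? With the low modes after Grimme, the step shows a barrier in free energy (low modes after Grimme, 1 atm) above the minimum at the reactant end of the path at ωB97M-V/def2-TZVP//B3LYP-D3(BJ)/def2-SVP in the gas phase that comes to 30.6 kcal/mol. Next to that, going from electronic energy to free energy (low modes after Grimme, 1 atm) at B3LYP-D3(BJ)/def2-SVP in the gas phase lowers the barrier, counted from the minimum at the reactant end of the path, by 1.2 kcal/mol.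

And the standard state? The harmonic treatment at the other standard state comes out as a barrier in free energy (harmonic, 1 M) above the minimum at the reactant end of the path at ωB97M-V/def2-TZVP//B3LYP-D3(BJ)/def2-SVP in the gas phase that comes to 31.1 kcal/mol. The low modes after Grimme at that state give a barrier in free energy (low modes after Grimme, 1 M) above the minimum at the reactant end of the path at ωB97M-V/def2-TZVP//B3LYP-D3(BJ)/def2-SVP in the gas phase that comes to 30.6 kcal/mol.

Where does the step lead? The opening ends with a 20.1 kcal/mol reaction energy in electronic energy between the minima at the two ends of the path at B3LYP-D3(BJ)/def2-SVP in the gas phase. It also shows a 22.6 kcal/mol reaction energy in electronic energy between the minima at the two ends of the path at ωB97M-V/def2-TZVP//B3LYP-D3(BJ)/def2-SVP in the gas phase.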